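What stands on the atoms that react? In the step `C[C@@:1]1(c2ccc(C(F)(F)F)cc2)[CH:5]=[CH:7][CH2:3][S:4]1(=O)=O>>C/[C:1](c1ccc(C(F)(F)F)cc1)=[CH:5]\[CH:7]=[CH2:3].O=[S:4]=O`, C1 carries a methyl group and an aryl ring with a trifluoromethyl group, and it is bonded to S4 and C5. C3, on the other side of S4, is a plain methylene bonded to C7. S4 carries two oxygens, and C5 and C7 share the double bond of the sulfur ring. The sulfur ring as drawn has five members. On the right, the chain of C1, C5, C7 and C3 stays whole and C1 keeps both its groups, while S4 stands apart with its oxygens. As drawn, from left to right, this step is a cheletropic loss of sulfur dioxide from a 3-sulfolene to a diene.

Which bonds have to change can be read off the two sides. C1-S4 and C3-S4 break, so S4 leaves the chain. C1-C5 rises to a double bond, C7-C3 rises to a double bond, and C5-C7 drops to a single bond. What the drawing leaves open is how these changes are spaced along the path, and how high the climb is.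

From the structures alone, one would expect a single transition state with no intermediate, so that the path would run in one stage. The forecaster expected the asymmetry of the substrate to decide which carbon-sulfur bond would go first. The forecaster reasoned that the bond from S4 to the fully substituted C1 would be the weaker one. It thought that the aryl ring would spread the radical or allylic character developing at C1 as that bond stretched. The trifluoromethyl group was thought to weaken that help slightly without changing the ordering. The forecaster concluded that C1-S4 would change before C3-S4.

For the height, the forecaster reasoned from the forcing heat that unsubstituted sulfolenes would need, and it guessed that the groups on C1 would bring the barrier somewhat under theirs. It argued that the aryl ring would conjugate with the emerging C1-C5 double bond. The forecaster pictured both carbon-sulfur bonds stretched at the transition state with the departing fragment still in contact, and it concluded that the transition state would be central.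

Four things are then open: the number of stages, the sequence of the two carbon-sulfur bonds, the place of the transition state, and its height. What must be fixed before any of them can be tested? The terms in which energies and bond orders are given.

The level is B3LYP-D3(BJ)/def2-SVP in the gas phase and the energies are given in electronic energy, unless something else is named; a barrier is counted from the minimum at the reactant end of the path. The bond orders are of Wiberg's kind, in the IAO basis.

Is there one saddle point between the two ends, or an intermediate to reckon with? The blind forecast that the path would run in one stage holds: the path has a single stage.

The next thing to look at is the pair of bonds at S4. At 2% of the stretch of the path in which the bonds change the electronic energy at B3LYP-D3(BJ)/def2-SVP in the gas phase is 3.9 kcal/mol above the minimum at the reactant end of the path, with C1-S4 at 2.01 Å (bond order 0.60), C3-S4 at 1.86 Å (0.73).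

A sceptic wants the top of the climb next, and two things about it: its place on the path and its height. The transition state comes at 50% of the stretch of the path in which the bonds change. The blind forecast that the transition state would be central holds: judged by how far the bond changes have come, the transition state is central.

And how high is it? The saddle point has a barrier of 18.0 kcal/mol in electronic energy above the minimum at the reactant end of the path at B3LYP-D3(BJ)/def2-SVP in the gas phase. Beside that comes a barrier of 32.5 kcal/mol in electronic energy above the minimum at the reactant end of the path at ωB97M-V/def2-TZVP//B3LYP-D3(BJ)/def2-SVP in the gas phase. As for the height, the blind forecast of 30.0 kcal/mol for the barrier in electronic energy above the minimum at the reactant end of the path at B3LYP-D3(BJ)/def2-SVP in the gas phase came out 12.0 kcal/mol too high.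

Do the two breaking bonds move one after the other? Each can be dated on its own. C1-S4 is half changed at 39% of the stretch of the path in which the bonds change, and C3-S4 is half changed at 48% of that stretch. The blind forecast that C1-S4 would change before C3-S4 along the path has the numbers leaning in its favour: they put C1-S4 ahead, though not by enough on every measure for a firm call.

And on the far side of the saddle point, how much is left of the two bonds to S4? The same distances and bond orders are the ones to look at. At 73% of the stretch of the path in which the bonds change the electronic energy at B3LYP-D3(BJ)/def2-SVP in the gas phase is 13.7 kcal/mol above the minimum at the reactant end of the path, with C1-S4 at 2.64 Å (bond order 0.10), C3-S4 at 2.59 Å (0.14).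

The point at 73% of that stretch is not the path's end: its energy stands 15.2 kcal/mol above the minimum at the product end of the path. The step has a reaction energy of -1.5 kcal/mol in electronic energy between the minima at the two ends of the path at B3LYP-D3(BJ)/def2-SVP in the gas phase. B3LYP-D3(BJ)/def2-SVP puts this step's reaction energy too low: on the same geometries ωB97M-V/def2-TZVP gives +11.2 kcal/mol. In electronic energy the step is therefore uphill, not downhill.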